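Start with the two molecules as drawn, and with what sits on and next to their reacting atoms: `O=[C:7]=[CH:9]F.CC[CH:2]=[O:4]>>CC[C@@H:2]1[C@H:9](F)[C:7](=O)[O:4]1`. As drawn, from left to right, this step is a [2+2] cycloaddition of a ketene with a carbonyl compound to a beta-lactone. What do you see on the ketene, `O=[C:7]=[CH:9]F`? C7 is its central carbon, drawn with two double bonds: one to an oxygen that carries no label, and one to C9. C9 bears one hydrogen and one fluorine, so the fluorine stands directly on a reacting atom. And on the second molecule, `CC[CH:2]=[O:4]`? It is propanal, an aldehyde. C2 is the carbonyl carbon, double-bonded to O4, and it bears one hydrogen and an ethyl group. The methylene end of that ethyl group stands next to C2, with a methyl group beyond it. O4 bears no other group.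

Which bonds change? Two bonds form, and each joins one molecule to the other. C9-C2 is a new carbon-carbon bond, between the fluorine-bearing carbon of the ketene and the carbonyl carbon of the aldehyde. C7-O4 is a new carbon-oxygen bond, between the central carbon of the ketene and the oxygen of the aldehyde. What happens to the double bonds at these atoms? C9-C7 drops to a single bond. C2-O4 drops to a single bond. The double bond from C7 to the unlabelled oxygen stays as drawn.

What is new in the product, `CC[C@H:2]1[O:4][C:7](=O)[C@H:9]1F`? It has a four-membered ring of C2, C9, C7 and O4. On that ring, C2 bears the ethyl group and a hydrogen, C9 bears the fluorine and a hydrogen, and C7 bears the carbonyl oxygen. C2 and C9 are both drawn as stereocentres.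

Both barriers count from the separated molecules, at B3LYP-D3(BJ)/def2-SVP in the gas phase, with geometries and harmonic frequencies of that level; in this class two molecules meet at the saddle point. The energy that vibrations keep at absolute zero, the zero-point energy, differs between starting point and saddle point: that difference is added. In electronic energy 14.1 kcal/mol, with zero-point energy 16.0 kcal/mol: this reaction's correction comes to +1.9 kcal/mol. Four in five of 380 counted reactions of the class show a correction from +1.2 kcal/mol to +1.9 kcal/mol, median +1.6 kcal/mol. Among these reactions a correction of +1.6 kcal/mol brought the electronic barrier to the one with zero-point energy, within a margin of 0.4 kcal/mol, in at least four cases in five. Here: 15.7 kcal/mol by the sum, 16.0 kcal/mol by the calculation: 0.3 kcal/mol apart, inside the margin.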